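Student: What does this nitrile imine do with this alkyne, and how much weight can I put on the number a calculation gives for it?

Tutor: Let us begin with the groups on the reacting atoms, in the reaction as drawn: `[CH:6]#[N+:4][NH-:1].c1coc([C:9]#[CH:5])n1>>c1coc(-[c:9]2[nH:1][n:4][cH:6][cH:5]2)n1`. The step drawn here, read from left to right, is a 1,3-dipolar cycloaddition of a nitrile imine to an alkyne. The nitrile imine `[CH:6]#[N+:4][NH-:1]` is a chain of three atoms. Its carbon end, C6, carries one hydrogen and a triple bond to N4, the central nitrogen, which bears the positive formal charge. Its other end, N1, carries one hydrogen and the negative formal charge. The alkyne `c1coc([C:9]#[CH:5])n1` has two different ends: C5 carries one hydrogen, and C9 carries an oxazole ring, joined through the ring carbon that stands between the ring oxygen and the ring nitrogen. The product `c1coc(-[c:9]2[nH:1][n:4][cH:6][cH:5]2)n1` is one neutral molecule, a pyrazole with that oxazole ring on C9. Two bonds are new: C6-C5 forms between the carbon end of the nitrile imine and the hydrogen-bearing alkyne carbon, and N1-C9 forms between the nitrogen end and the oxazole-bearing alkyne carbon. No bond breaks as drawn. C6-N4 and C5-C9, triple bonds on the left, are ring bonds on the right.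

Reaction energies are differences between the separate, relaxed molecules of the two sides; the geometries come from B3LYP-D3(BJ)/def2-SVP and stay the same at both levels; all energies are electronic energies in the gas phase. This step's reaction energy is -116.2 kcal/mol at B3LYP-D3(BJ)/def2-SVP and -108.0 kcal/mol at B3LYP-D3(BJ)/def2-TZVP, a shift of +8.2 kcal/mol. Among the 384 steps counted for this class, the same change of level shifts the reaction energy by +8.7 kcal/mol in the median, by +7.9 kcal/mol to +10.2 kcal/mol in eight of ten; this step is among those counted and lies inside that span. For a further step of this class, add 8.7 kcal/mol to the value at B3LYP-D3(BJ)/def2-SVP, and the result estimates its reaction energy at B3LYP-D3(BJ)/def2-TZVP, give or take 1.5 kcal/mol (how far the span above reaches from its median); such a margin covers the move from one level to the other and says nothing of the error left at the second. Applied to this step, the rule turns -116.2 kcal/mol into -107.5 kcal/mol (plus 8.7 kcal/mol), where B3LYP-D3(BJ)/def2-TZVP gives -108.0 kcal/mol, 0.5 kcal/mol away, inside the margin.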